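Looking at `CO[CH2:5][B:2]1OCCO1.C1CC1[C:9](=[O:1])[OH:7]>>CO[CH3:5].C1CO[B:2]([O:1][C:9](C2CC2)=[O:7])O1`, the forecaster pictured a single cyclic transition state. The step drawn here, read from left to right, is a protonolysis of a carbon-boron bond by a carboxylic acid through a six-membered ring. Partner A is `CO[CH2:5][B:2]1OCCO1`, which bears B2 and C5, and partner B is `[O:1]=[C:9]([OH:7])C1CC1`, which bears O1, H7, O7 and C9. In partner A, B2 belongs to a five-membered ring with two oxygen atoms and two carbon atoms, and it also holds C5, which carries a methoxy group. In partner B, C9 carries a cyclopropyl ring, the doubly bonded O1 and O7, and O7 holds H7. Reading the drawn structures, B2-O1 and C5-H7 form while B2-C5 and H7-O7 break. On the carboxyl side, O7-C9 rises to a double bond and C9-O1 drops to a single bond.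

The forecaster reasoned that O1 would bind to the empty orbital on B2 and, mistakenly, that this would draw electron density away from C5, whereas such binding pushes density towards that carbon. It reasoned that H7 would then cross the ring to C5. The oxygen atoms on boron should weaken its acceptor character, so binding O1 should cost something. The forecaster thought proton transfer to carbon would be sluggish, since carbon orbitals should be poor acceptors. Both costs were expected to feed into the barrier. A strong boron-oxygen bond would replace a boron-carbon bond, so the step should release energy. In the forecaster's view this release would keep the transition state from being very late. The proton motion should lean the other way, and the forecaster concluded that the transition state would be central. H7 was thought to stand roughly midway between O7 and C5. The forecaster expected H7-O7 to be stretched and C5-H7 to be still long.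

The proton begins on O7, with an H7-O7 distance of 0.99 Å at the reactant end of the path. The optimised saddle structure then has an H7-O7 distance of 1.27 Å at the transition state. The forecast of 1.10 Å for H7-O7 proved 0.17 Å too short. On the carbon side of the same hydrogen, the computed structure has a C5-H7 distance of 1.36 Å. The forecast of 1.50 Å for C5-H7 proved 0.14 Å too long. The new bond ends up with a C5-H7 distance of 1.11 Å at the product end of the path. At boron, the bond to carbon starts with a B2-C5 distance of 1.58 Å at the reactant end of the path, and the saddle structure has a B2-C5 distance of 1.88 Å at the transition state. On the oxygen side of boron the same structure has a B2-O1 distance of 1.51 Å, and the path ends with a B2-O1 distance of 1.38 Å at the product end of the path.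

By bond order is meant the Wiberg bond order in the IAO basis, by charge the IAO charge, at B3LYP-D3(BJ)/def2-SVP. How far has each bond come at the transition state? Around boron the structure shows B2-O1 with a bond order of 0.75 at the transition state and B2-C5 with a bond order of 0.53. Around the hydrogen it shows C5-H7 with a bond order of 0.36 and H7-O7 with a bond order of 0.38. In the carboxyl group the same point shows O7-C9 with a bond order of 1.48 and C9-O1 with a bond order of 1.27. B2-O1 has covered 73% of the way to its product bond order, and B2-C5 has covered 45% of the way to its product bond order. H7-O7 has covered 50% of the way to its product bond order, and C5-H7 has covered 39% of the way to its product bond order. On average the four forming and breaking bonds stand at 52% of their change in bond order, and the calculation assigns a synchronicity of 0.86 at the transition state. The blind forecast that the transition state would be central holds: the saddle point is central.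

Viewed in sequence, the path runs in one stage, and along the path B2-O1 changes before H7-O7. Along the path H7-O7 and B2-C5 change together. On charge, partner B has given up 0.18 e of charge at the transition state, and partner A has taken up 0.18 e of charge at the transition state. Among the frontier orbitals the calculation places the HOMO of partner A at -6.5 eV at B3LYP-D3(BJ)/def2-SVP beside the LUMO of partner B at 0.2 eV at B3LYP-D3(BJ)/def2-SVP. The gap from the HOMO of partner B to the LUMO of partner A at B3LYP-D3(BJ)/def2-SVP, 8.7 eV, is larger than the gap from the HOMO of partner A to the LUMO of partner B at B3LYP-D3(BJ)/def2-SVP, 6.7 eV.

Energies remain. The level is ωB97M-V/def2-TZVP//B3LYP-D3(BJ)/def2-SVP in the gas phase, the energies are given in electronic energy and a barrier is counted from the complex of the two partners, unless something else is named. The step as a whole comes to a -13.8 kcal/mol reaction energy between the minima at the two ends of the path, in electronic energy at ωB97M-V/def2-TZVP//B3LYP-D3(BJ)/def2-SVP in the gas phase. For the climb itself the calculation gives a barrier that comes to 33.2 kcal/mol above the complex of the two partners, in electronic energy at ωB97M-V/def2-TZVP//B3LYP-D3(BJ)/def2-SVP in the gas phase. The blind forecast of 28.0 kcal/mol for the barrier in electronic energy above the complex of the two partners at ωB97M-V/def2-TZVP//B3LYP-D3(BJ)/def2-SVP in the gas phase proved 5.2 kcal/mol too low.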